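`[Pd+:2]<-1([C@H:6](C(=O)OC)[CH2:3]c2cc(cc(Br)c2O)/C=C2\C(=O)c3ccc(cc3C2=O)[N+](=O)[O-])<-[P:5](CC[P:4]1(C)C)(C)C`

Next to the metal we find P4 and P5, the two phosphorus atoms of one chelate ring, and C6, which carries a methyl ester; one bond along from C6 sits C3, bearing H3 and a bromo-hydroxy aryl ring. We put the whole step on the board: `[Pd+:2]<-1([C@H:6](C(=O)OC)[CH2:3]c2cc(cc(Br)c2O)/C=C2\C(=O)c3ccc(cc3C2=O)[N+](=O)[O-])<-[P:5](CC[P:4]1(C)C)(C)C>>[PdH+:2]<-1<-2(<-[CH:3](=[CH:6]1C(OC)=O)c1c(O)c(cc(/C=C3\C(=O)c4c(C3=O)cc(cc4)[N+]([O-])=O)c1)Br)<-[P:5](C)(C)CC[P:4]2(C)C`

At the start Pd2 bears bis(dimethylphosphino)ethane. At the start H3 and C3 are held by Pd2 in an agostic contact, which the drawing leaves out. By the drawing, Pd2-H3 forms, and C3-H3 breaks; C3 joins Pd2 as part of the bound alkene. The bound alkene ends with its two groups on one side of the double bond. The step is the loss of a beta hydrogen from a cationic palladium alkyl to the metal. The system bears a single positive charge, and the counterion was left out. Both geometries and energies were computed with OrbMol v2 (a neural network potential). On the aryl ring we see the hydroxy group on the carbon next to the one bonded to C3, with the bromine beside it, and a carbon-carbon double bond links that ring to an indane dione bearing a nitro group on its benzene ring.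

A blind forecaster saw the drawing, the type of step and a note on the start, and no number. It reasoned that the carbon-hydrogen bond already held side-on had paid for most of the road to the saddle point, leaving only a short slide of H3 from C3 onto an electron-hungry metal, and it took that to mean a very small barrier. It then weighed two things against too low a value: H3 had to end opposite P4, two strong donors facing each other, and the new alkene, laden with ester and aryl, looked like a poor, crowded donor to a cationic metal. It credited some relief from the ester weakening the metal-carbon bond and from the new alkene conjugating with the aryl ring. It treated the bromo-hydroxy ring and the remote nitro dione tail as mild electron-withdrawing spectators. It concluded that the product form lay modestly uphill, with the barrier only slightly above that climb, and that the saddle point came late, with Pd2-H3 nearly formed and C3-H3 well stretched.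

Now we turn from the forecast to the calculation. OrbMol v2 approximates ωB97M-V/def2-TZVPD, and a small network taught at that level on like steps corrected its electronic energies. Electronic energies include no zero-point energy, while a hydrogen moves in this step. Counting starts at the first minimum, with gas-phase electronic energy. On the board we write an activation barrier of 7.6 kcal/mol. The path was followed from a single initial conformer. For the barrier the guess came to 6.0 kcal/mol, 1.6 kcal/mol too low. Counted from the start, the final form is 5.6 kcal/mol higher. On the end minus the start the forecaster named 4.0 kcal/mol, which is 1.6 kcal/mol too low. In one direction, forward or back, the barrier is near the error of the method.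

We now walk along the path, atom by atom, starting with the moving hydrogen. C3-H3 moves from 1.17 Å in the reactant form to 1.73 Å in the transition structure. The guess for C3-H3 at the saddle, 1.52 Å, turned out 0.21 Å too short. At the transition state Pd2-H3 is 1.59 Å, in the product form 1.57 Å. The forecast of 1.60 Å for Pd2-H3 at the transition state lay 0.01 Å too long. Then we come to the two carbons that sit on the metal. In the reactant form Pd2-C3 is 2.39 Å, at the transition state 2.30 Å. Pd2-C6 reads 2.16 Å at the saddle, against 2.05 Å in the reactant form and 2.29 Å in the product form. In the reactant form C6-C3 is 1.51 Å, at the saddle point 1.41 Å, in the product form 1.37 Å. Last come the two phosphorus atoms of the chelate ring. Pd2-P4 passes from 2.25 Å in the reactant form to 2.34 Å in the transition structure and to 2.38 Å in the product form. At the saddle point Pd2-P5 reads 2.27 Å; it is 2.34 Å in the reactant form and 2.23 Å in the product form. On Pd2, C6 lies opposite P5 at the start and the former H3 opposite P4 at the end; forms with the ligands rearranged were not computed.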